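Which bonds have to be made and broken, by atom label, in `COC(=O)C[C:7]1(CC(=O)OC)[N:2]=[N:5][CH2:1][S:9]1>>COC(=O)C[C-:7](CC(=O)OC)[S+:9]=[CH2:1].[N:2]#[N:5]`, and what barrier does this step carry?

The step drawn here, read from left to right, is a loss of dinitrogen from a 2,5-dihydro-1,3,4-thiadiazole to a reactive thiocarbonyl ylide, which goes on to a thiirane in the Barton-Kellogg olefination.

Two bonds break, C1-N5 and N2-C7, and no bond forms between atoms that are unbonded in the reactant. The reactant is a five-membered ring in which C7 is bonded to N2 and S9, N2 is double-bonded to N5, and C1 links N5 to S9. N2 and N5 carry no hydrogen and no substituent. C1 is a methylene carbon with two hydrogens. C7 has no hydrogen; its other two substituents are identical arms, each a methylene carbon bound to C7, then a carbonyl carbon with a methoxy oxygen.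

The two breaking bonds lie at the two ends of the nitrogen pair, one to C1 and one to C7. N2 and N5 leave as dinitrogen, in which N5-N2 is drawn as a triple bond. C1-S9 rises to a double bond, and C1 becomes the methylene end of the other product. The ring is gone in that product, where C1, S9 and C7 form an open chain of three atoms. S9 is drawn with a positive formal charge and C7 with a negative one, while the reactant has no formal charges. C7 is drawn there with three bonds, to S9 and to the two arms.

Every barrier here is an electronic energy at B3LYP-D3(BJ)/def2-SVP; the geometries are those optimised in the gas phase, and a solvent model enters by single-point energies on them; every barrier is taken from the reactant at its lowest located minimum.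

In a conductor-like polarizable continuum model of acetonitrile this step's barrier is 28.3 kcal/mol; in the SMD (solvation model based on density) continuum model of acetonitrile it is 29.8 kcal/mol, and the shift is +1.5 kcal/mol.

Taking the 33 counted steps of the class together, this change of model moves the barrier by +0.9 kcal/mol in the median; +0.4 kcal/mol to +1.2 kcal/mol covers eight of ten steps; this step is one of the counted; it lies above that span.

When a further step of the class is taken up, the barrier in the SMD model of acetonitrile is estimated as the one in the conductor-like model of acetonitrile plus 0.9 kcal/mol, the margin being 0.5 kcal/mol, the farthest that the span runs from its median; that margin is on the change of model alone; at 0.5 kcal/mol the margin is over half of the median's 0.9 kcal/mol: the rule says which way the barrier shifts rather than how far.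

Worked through for this step, 28.3 kcal/mol plus 0.9 kcal/mol equals 29.2 kcal/mol; the calculation in the SMD model of acetonitrile gives 29.8 kcal/mol, and that leaves 0.6 kcal/mol, outside the margin; the barrier in the conductor-like model of acetonitrile, left as it is, lies 1.5 kcal/mol from the value computed in the SMD model of acetonitrile.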